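`C/[N:5]=[N+:7](\C)[N-:6]C(=O)C(F)(F)F.FC(F)[C:9]#[CH:3]`

Note to self: read the groups before anything else. N5 and N7 each carry a methyl group, N6 carries a trifluoroacetyl group, C9 carries a difluoromethyl group, and C3 carries only a hydrogen. The step as drawn: `C/[N:5]=[N+:7](\C)[N-:6]C(=O)C(F)(F)F.FC(F)[C:9]#[CH:3]>>C[N:5]1[N:7](C)[N:6](C(=O)C(F)(F)F)[C:9](C(F)F)=[CH:3]1`.

The step drawn here, read from left to right, is a 1,3-dipolar cycloaddition of an azimine to an alkyne.

In the dipole, N7 has the formal positive charge and N6 the formal negative one, with N5 double-bonded to N7. Reading across the arrow, N5-C3 forms and N6-C9 forms, so two new bonds close the ring. N5-N7 drops to a single bond, and C3-C9 drops to a double bond. The product is a ring of five atoms, N5, N7, N6, C9 and C3, and all three nitrogens keep their substituents.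

What would one expect from the structures alone? The forecaster judged azimines to be comparatively reactive dipoles. The forecaster reasoned that this dipole had only weak stabilization to give up. It also reasoned that the dipole was electron-poor and that the alkyne was not strongly activated. The forecaster expected those two features to keep the barrier up. For the overall energy, the forecaster reasoned that two new single bonds would replace one alkyne pi bond and the nitrogen-nitrogen pi interaction of the dipole. It expected a strongly exothermic step.

Now the calculation. Barriers are counted from the separated molecules; unless something else is named they are given in electronic energy, in the gas phase, at ωB97M-V/def2-TZVP//B3LYP-D3(BJ)/def2-SVP. The calculation gives a barrier of 8.6 kcal/mol in electronic energy above the separated molecules at ωB97M-V/def2-TZVP//B3LYP-D3(BJ)/def2-SVP in the gas phase. On the height of that climb, the blind forecast of 17.0 kcal/mol for the barrier in electronic energy above the separated molecules at ωB97M-V/def2-TZVP//B3LYP-D3(BJ)/def2-SVP in the gas phase was 8.4 kcal/mol too high.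

Where else can the count start? Counted from the complex of the two partners the barrier in electronic energy at B3LYP-D3(BJ)/def2-SVP in the gas phase is 10.3 kcal/mol higher than counted from the separated molecules. One caution: in a basis of this size each partner borrows the other's basis functions once the two are close, which lowers the complex and the transition state by a few kcal/mol against the separated molecules (basis-set superposition). The same saddle point also carries a barrier of 15.5 kcal/mol in electronic energy above the complex of the two partners at ωB97M-V/def2-TZVP//B3LYP-D3(BJ)/def2-SVP in the gas phase.

Next question: how far does the choice of functional and basis move the same saddle point? Keeping the structures of the saddle point and of the minima on both sides as B3LYP-D3(BJ)/def2-SVP gave them, the barrier in electronic energy above the separated molecules in the gas phase is 2.2 kcal/mol at B3LYP-D3(BJ)/def2-SVP, 10.3 kcal/mol at B3LYP/6-31G(d), 7.1 kcal/mol at M06-2X/6-311+G(d,p), 10.0 kcal/mol at M06-2X/def2-TZVP and 8.6 kcal/mol at ωB97M-V/def2-TZVP. Line them up against the level that made the geometries. Set against B3LYP-D3(BJ)/def2-SVP, B3LYP/6-31G(d)//B3LYP-D3(BJ)/def2-SVP raises the barrier, counted from the separated molecules, by 8.1 kcal/mol, both in electronic energy in the gas phase. Set against B3LYP-D3(BJ)/def2-SVP, M06-2X/6-311+G(d,p)//B3LYP-D3(BJ)/def2-SVP raises the barrier, counted from the separated molecules, by 4.9 kcal/mol, both in electronic energy in the gas phase. Set against B3LYP-D3(BJ)/def2-SVP, M06-2X/def2-TZVP//B3LYP-D3(BJ)/def2-SVP raises the barrier, counted from the separated molecules, by 7.8 kcal/mol, both in electronic energy in the gas phase.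

Where does the step lead? The path closes with a reaction energy in electronic energy between the minima at the two ends of the path at ωB97M-V/def2-TZVP//B3LYP-D3(BJ)/def2-SVP in the gas phase that comes to -58.9 kcal/mol. The geometry's own method has a reaction energy in electronic energy between the minima at the two ends of the path at B3LYP-D3(BJ)/def2-SVP in the gas phase that comes to -59.3 kcal/mol. The calculation also reports a reaction energy in electronic energy between the separate, relaxed molecules of the two sides at ωB97M-V/def2-TZVP//B3LYP-D3(BJ)/def2-SVP in the gas phase that comes to -65.8 kcal/mol. The blind forecast of -44.0 kcal/mol for the reaction energy in electronic energy between the separate, relaxed molecules of the two sides at ωB97M-V/def2-TZVP//B3LYP-D3(BJ)/def2-SVP in the gas phase was 21.8 kcal/mol too high.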